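Which number is the barrier of this step, when I keep finding several for one saddle point?

Let us start from the structures as drawn. In `C[CH:1]=[C:8]=O`, C1 carries a methyl group and a hydrogen and is doubly bonded to C8, and C8 carries a doubly bonded oxygen. In `COC(C[CH:3]=[O:4])OC`, C3 is the aldehyde carbon: it carries a hydrogen, a double bond to O4, and a methylene group that leads on to a carbon with two methoxy groups. Between these two molecules, C1-C3 forms and C8-O4 forms; C1-C8 drops to a single bond and C3-O4 drops to a single bond. The product `COC(C[C@H]1OC(=O)[C@@H]1C)OC` holds a four-membered ring with one oxygen in it.

So what is open? How high does the saddle point of this step lie above the two molecules? What becomes of that height as we go from one kind of energy to the next? And what does the choice of standard state do to it?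

Every number you found can be correct for one saddle point, once its kind of energy is named. We need a convention to begin with: unless something else is named, an energy here is an electronic energy at ωB97M-V/def2-TZVP on geometries from B3LYP-D3(BJ)/def2-SVP in the gas phase, and a barrier is counted from the separated molecules. For this step the calculation finds a barrier in electronic energy above the separated molecules at ωB97M-V/def2-TZVP//B3LYP-D3(BJ)/def2-SVP in the gas phase that comes to 23.2 kcal/mol.

Zero-point energy is the next term to bring in, and with it the step carries a barrier in electronic energy with zero-point energy above the separated molecules at ωB97M-V/def2-TZVP//B3LYP-D3(BJ)/def2-SVP in the gas phase that comes to 25.1 kcal/mol. Seen as a shift, going from electronic energy to electronic energy with zero-point energy at B3LYP-D3(BJ)/def2-SVP in the gas phase raises the barrier, counted from the separated molecules, by 1.9 kcal/mol. Enthalpy comes next, and here the computed value is a barrier in enthalpy above the separated molecules at ωB97M-V/def2-TZVP//B3LYP-D3(BJ)/def2-SVP in the gas phase that comes to 24.4 kcal/mol.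

In the harmonic treatment, the calculation arrives at a barrier in free energy (harmonic, 1 atm) above the separated molecules at ωB97M-V/def2-TZVP//B3LYP-D3(BJ)/def2-SVP in the gas phase that comes to 37.0 kcal/mol. The free energy of activation is the difference in free energy between the transition state and its starting point, at a chosen temperature and standard state, and it is the quantity that enters the rate constant. The low modes can also be handled after Grimme, and that treatment brings a barrier in free energy (low modes after Grimme, 1 atm) above the separated molecules at ωB97M-V/def2-TZVP//B3LYP-D3(BJ)/def2-SVP in the gas phase that comes to 38.2 kcal/mol.

The standard state remains. Moved to the other standard state, the harmonic treatment gives a barrier in free energy (harmonic, 1 M) above the separated molecules at ωB97M-V/def2-TZVP//B3LYP-D3(BJ)/def2-SVP in the gas phase that comes to 35.1 kcal/mol. With the low modes after Grimme in that same standard state, the step carries a barrier in free energy (low modes after Grimme, 1 M) above the separated molecules at ωB97M-V/def2-TZVP//B3LYP-D3(BJ)/def2-SVP in the gas phase that comes to 36.3 kcal/mol.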